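`C1C[N+:8]([O-:3])=[CH:1]C1.FC(F)[C:9]#[CH:5]`

Student: I keep seeing different numbers quoted as the barrier of one and the same saddle point; which of them is the barrier?

Tutor: Take the ring of five atoms in which the bonds change: C1, N8 and O3 come from one molecule, C5 and C9 from the other. Here is the step as drawn: `C1C[N+:8]([O-:3])=[CH:1]C1.FC(F)[C:9]#[CH:5]>>FC(F)[C:9]1=[CH:5][C@@H:1]2CCC[N:8]2[O:3]1`. On the left, C1 is doubly bonded to N8, which bears a positive charge, and O3 on N8 bears a negative one. In the second molecule, C5 and C9 share a triple bond, and C9 carries the difluoromethyl group. On the right, C1-C5 and O3-C9 are the two new bonds, C1-N8 drops to a single bond, and C5-C9 is a double bond. The product has two five-membered rings that share C1 and N8.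

The step drawn here, read from left to right, is a 1,3-dipolar cycloaddition of a nitrone to an alkyne.

Three things are open now. How high does the saddle point stand above the two separated molecules? What becomes of that height as each term beyond the electronic energy comes in? And what does the choice of standard state do to a free energy?

Start with the bare electronic energy. What follows is electronic energy at ωB97M-V/def2-TZVP on geometries from B3LYP-D3(BJ)/def2-SVP in the gas phase wherever nothing else is named, with each barrier counted from the separated molecules. The saddle point has a barrier in electronic energy above the separated molecules at ωB97M-V/def2-TZVP//B3LYP-D3(BJ)/def2-SVP in the gas phase that comes to 8.0 kcal/mol.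

The first addition is the zero-point energy, and with it the step has a barrier in electronic energy with zero-point energy above the separated molecules at ωB97M-V/def2-TZVP//B3LYP-D3(BJ)/def2-SVP in the gas phase that comes to 9.0 kcal/mol. Going from electronic energy to electronic energy with zero-point energy at B3LYP-D3(BJ)/def2-SVP in the gas phase moves the barrier, counted from the separated molecules, by 1.0 kcal/mol, which counts as about the same.

The thermal terms come next, and the step now shows a barrier in enthalpy above the separated molecules at ωB97M-V/def2-TZVP//B3LYP-D3(BJ)/def2-SVP in the gas phase that comes to 8.6 kcal/mol. Going from electronic energy to enthalpy at B3LYP-D3(BJ)/def2-SVP in the gas phase moves the barrier, counted from the separated molecules, by 0.6 kcal/mol, which counts as about the same.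

Free energy is the next stop on the way, and there the step has a barrier in free energy (harmonic, 1 atm) above the separated molecules at ωB97M-V/def2-TZVP//B3LYP-D3(BJ)/def2-SVP in the gas phase that comes to 21.4 kcal/mol. Going from electronic energy to free energy (harmonic, 1 atm) at B3LYP-D3(BJ)/def2-SVP in the gas phase raises the barrier, counted from the separated molecules, by 13.4 kcal/mol.

The low modes can be treated another way, which gives a barrier in free energy (low modes after Grimme, 1 atm) above the separated molecules at ωB97M-V/def2-TZVP//B3LYP-D3(BJ)/def2-SVP in the gas phase that comes to 22.1 kcal/mol. Going from electronic energy to free energy (low modes after Grimme, 1 atm) at B3LYP-D3(BJ)/def2-SVP in the gas phase raises the barrier, counted from the separated molecules, by 14.1 kcal/mol.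

One choice remains. A standard state is the reference at which every species is taken to stand when a free energy is quoted: a fixed pressure for a gas, or a fixed concentration for dissolved species. Switching the reference in the harmonic treatment gives a barrier in free energy (harmonic, 1 M) above the separated molecules at ωB97M-V/def2-TZVP//B3LYP-D3(BJ)/def2-SVP in the gas phase that comes to 19.5 kcal/mol. With the low modes treated as before, the new reference gives a barrier in free energy (low modes after Grimme, 1 M) above the separated molecules at ωB97M-V/def2-TZVP//B3LYP-D3(BJ)/def2-SVP in the gas phase that comes to 20.2 kcal/mol.

All of these belong to one and the same saddle point, each under its own name.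

And where does the step lead? The path has a -46.6 kcal/mol reaction energy in electronic energy between the minima at the two ends of the path at ωB97M-V/def2-TZVP//B3LYP-D3(BJ)/def2-SVP in the gas phase. The calculation also has a -43.2 kcal/mol reaction energy in electronic energy between the minima at the two ends of the path at B3LYP-D3(BJ)/def2-SVP in the gas phase.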